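Question: what happens, bond by bond, in the step `C[SiH:4](C)[CH2:7]/[CH:9]=[CH:3]/F>>C[SiH:4](C)[C@H:3](F)[CH:9]=[CH2:7]`?

Si4-C3 has to form and Si4-C7 has to break. In the same step C7-C9 rises to a double bond and C9-C3 drops to a single bond. As drawn, from left to right, this step is a 1,3-silyl shift of an allylsilane. Si4 carries two methyl groups and a hydrogen, C3 carries the fluorine and a hydrogen, and C7 is a methylene end. The silicon moves from one end of a three-carbon chain to the other end, the one with the fluorine. Three matters are open: how far does the silicon stand from each end carbon at the saddle point, how far has each bond changed there, and where does charge go?

The calculation begins with an Si4-C7 distance of 1.91 Å at the reactant end of the path and finishes with an Si4-C3 distance of 1.92 Å at the product end of the path. The optimised saddle point, with a single imaginary frequency of 416i cm-1, has 2.34 Å for Si4-C3 and 2.39 Å for Si4-C7 at the transition state.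

How far has each bond come? Here bond orders are Wiberg bond orders in the IAO basis and charges are IAO charges, at B3LYP-D3(BJ)/def2-SVP. Si4-C3 stands at 26% of its change in bond order at the transition state, while Si4-C7 stands at 74% of its change in bond order. Comparing the two, at the transition state, Si4-C7 is further along than Si4-C3. The two carbon-carbon bonds of the chain stand at a bond order of 1.30 for C7-C9 at the transition state and a bond order of 1.28 for C9-C3.

What about charge on the silicon and on the carbon that receives it? The calculation places Si4 with a charge of 0.96 e at the reactant end of the path, against Si4 with a charge of 1.05 e at the transition state. For the receiving carbon it has C3 with a charge of 0.13 e at the reactant end of the path, against C3 with a charge of -0.03 e at the transition state.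

Where does the saddle point lie between reactant and product? On average the two forming and breaking bonds stand at 50% of their change in bond order, and this is a central transition state. Along the whole route, the path has a single stage.

How high is the climb? Here barriers are counted from the reactant at its lowest located minimum; unless something else is named they are given in enthalpy, in the gas phase, at ωB97X-D/def2-SVP//B3LYP-D3(BJ)/def2-SVP. The calculation arrives at a 56.1 kcal/mol barrier in enthalpy above the reactant at its lowest located minimum at ωB97X-D/def2-SVP//B3LYP-D3(BJ)/def2-SVP in the gas phase.

Where does the step end? It ends with a reaction energy in enthalpy between the separate, relaxed molecules of the two sides at ωB97X-D/def2-SVP//B3LYP-D3(BJ)/def2-SVP in the gas phase that comes to 6.5 kcal/mol.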